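Which groups sit on the reacting atoms of `[CH:4]#[N+:7][CH2-:3].O=[N+]([O-])c1ccc(C[C:9]#[CH:6])cc1>>O=[N+]([O-])c1ccc(C[C:9]2=[CH:6][CH:4]=[N:7][CH2:3]2)cc1`? As drawn, from left to right, this step is a 1,3-dipolar cycloaddition of a nitrile ylide to an alkyne.

The ylide, `[CH:4]#[N+:7][CH2-:3]`, has two reacting ends. C4 carries one hydrogen and C3 carries two, which makes C3 a methylene end. The formal positive charge stands on N7 and the formal negative charge on C3. The alkyne, `[CH:6]#[C:9]Cc1ccc([N+](=O)[O-])cc1`, has a terminal carbon, C6, with one hydrogen. Its other alkyne carbon, C9, carries a nitrobenzyl substituent: a methylene linked to a benzene ring, with a nitro group para to that methylene.

How many molecules stand on each side? Two stand on the left, the ylide and the alkyne, and one stands on the right, `O=[N+]([O-])c1ccc(CC2=CC=NC2)cc1`.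

Which bonds are new on the product side? Two bonds form. C4-C6 joins the hydrogen-bearing end of the ylide to the terminal alkyne carbon, and C3-C9 joins the methylene end of the ylide to the substituted alkyne carbon. No bond is drawn as breaking.

What is gone from the drawing? C6-C9, a triple bond in the alkyne, is drawn double in the product. The carbon-nitrogen triple bond of the ylide is drawn double too. The formal charges on N7 and C3 are gone.

What does the product carry that neither partner had? It has a five-membered ring with one nitrogen atom, one carbon-carbon double bond and one carbon-nitrogen double bond.

The class is one in which two molecules become one; a reaction energy here is the product side's energy less the reactant side's, taken between the separate, relaxed molecules of the two sides; everything here is at B3LYP-D3(BJ)/def2-SVP in the gas phase, the geometries and harmonic frequencies too; each species counts as an ideal gas at 1 atm, 298.15 K. This step's reaction energy is -93.1 kcal/mol in electronic energy and -74.5 kcal/mol in free energy: a correction of +18.6 kcal/mol. +13.8 kcal/mol is the entropy term by itself: two freely moving molecules have become one, which trades translation and rotation for vibration; the rest of the correction, +4.8 kcal/mol, is zero-point energy and thermal enthalpy. Whatever the class, over 22,021 computed steps in which two molecules become one, the largest with 28 non-hydrogen atoms, the corrections centre on a median of +18.1 kcal/mol, with four in five between +16.1 kcal/mol and +19.7 kcal/mol; for a similar step of a class not counted here: add 18.1 kcal/mol to its electronic reaction energy; margin 2.0 kcal/mol. The margin is too narrow for some kinds of joining, though, whose correction is only about 15 kcal/mol. Counting this class alone, 296 steps give a median correction of +19.5 kcal/mol, four in five between +18.7 kcal/mol and +20.5 kcal/mol; the step told here stands under that range. On a further step of the class the estimate of the reaction energy in free energy is its electronic reaction energy plus 19.5 kcal/mol, give or take 1.0 kcal/mol, as far as that range reaches from the median; both margins are on the correction between the two kinds of energy, neither on the level's own error. The coarser rule, worked on this step, gives -75.0 kcal/mol where the calculation has -74.5 kcal/mol: 0.5 kcal/mol apart, inside the coarser rule's margin of 2.0 kcal/mol. The class's rule, worked likewise: -93.1 kcal/mol plus 19.5 kcal/mol gives -73.6 kcal/mol, 0.9 kcal/mol from the computed -74.5 kcal/mol, inside the class's margin of 1.0 kcal/mol; here the coarser rule comes nearer; a step beyond the end of the class's range that lies nearer the median can still lie inside the class's margin, which is that range's longer side.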